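Which bonds have to be made and broken in `C1COC([C:8](C2OCCO2)=[O+:9][O-:2])O1.C[OH:4]>>C[O:4][C:8](C1OCCO1)(C1OCCO1)[O:9][OH:2]`? As drawn, from left to right, this step is an addition of the O-H bond of a single water or alcohol molecule across a carbonyl oxide, computed in the gas phase. Read the labels and you have your answer: C8-O4 forms, O2-H4 forms, and O4-H4 breaks. What do you find on the left side? You find two molecules. One is the carbonyl oxide `[O-:2][O+:9]=[C:8](C1OCCO1)C1OCCO1`, with a double bond between C8 and O9, a formal positive charge on O9 and a formal negative charge on O2. The other is methanol, `C[OH:4]`, and its hydroxyl group supplies both O4 and H4. What else sits on C8? You see two dioxolane rings, five-membered rings with two oxygens each, and each ring is attached to C8 through the carbon that stands between its two oxygens. And on the right side? You have a single molecule, `C[O:4][C:8]([O:9][OH:2])(C1OCCO1)C1OCCO1`, which holds every atom of the two molecules on the left. Its formal charges are gone. O4 now stands on C8 as the oxygen of a methoxy group, and C8-O9 drops to a single bond. Count the atoms bonded to C8: you get three on the left and four on the right. Where has H4 gone? It stands on O2, the end oxygen of the former carbonyl oxide, and that end of the product is now a hydroperoxide group. A single level serves throughout, B3LYP-D3(BJ)/def2-SVP in the gas phase, for geometries and harmonic frequencies too; for both reaction energies the reactant side's energy is taken off the product side's: a difference between the separate, relaxed molecules of the two sides; in this class two molecules become one. This step's reaction energy is -56.3 kcal/mol in electronic energy and -52.6 kcal/mol with zero-point energy: a correction of +3.7 kcal/mol. Zero-point energy is what vibrations hold even at absolute zero; where two molecules join, part of their translation and rotation turns into new vibrations, which add to the product side's zero-point energy. Taking every class together, over 22,029 computed steps in which two molecules become one, none larger than 28 non-hydrogen atoms, the median correction is +4.5 kcal/mol, four in five from +3.4 kcal/mol to +5.6 kcal/mol; where no class is known, add 4.5 kcal/mol to the electronic reaction energy and keep a margin of 1.1 kcal/mol. That count is mostly of cycloadditions, though, and a whole class of any kind can lie outside its margin. The 95 steps counted for this class have their median correction at +3.7 kcal/mol, and four in five of the corrections lie between +2.9 kcal/mol and +4.9 kcal/mol; this step lies inside that range. The class's rule gives a further step's reaction energy with zero-point energy as its electronic reaction energy plus 3.7 kcal/mol, give or take 1.2 kcal/mol, that range's farthest reach from its median; both margins are on the correction between the two kinds of energy, neither on the level's own error. For this step the count of molecules alone leads to -51.8 kcal/mol, the calculation to -52.6 kcal/mol: a gap of 0.8 kcal/mol, inside the count's margin of 1.1 kcal/mol. With the class's median, -56.3 kcal/mol plus 3.7 kcal/mol, the estimate for this step, -52.6 kcal/mol, meets the computed value to the tenth; the nearer estimate is the class's.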